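A: On seeing the structures the forecaster thought of a retro-ene type fragmentation. It pictured six atoms in one cyclic array, with the hydrogen handed from one carbon to another.

B: Let me read the drawing for myself. The reactant is `[H]/N=C\N=C(\C)C(C)N`, with labels `[H]/N=[CH:4]\[N:1]=[C:2](\C)[CH:5](N)[CH3:8]`. H8 sits on the methyl carbon C8, and C8 is bonded to C5, which bears the amino group. C5 is bonded to C2, C2 is doubly bonded to N1, and N1 is bonded to C4.

A: And three molecules stand on the product side: `[CH2:8]=[CH:5]N`, `C[C:2]#[N:1]` and `[CH2:4]=N`. C4-H8 forms. C8-H8 breaks, C5-C2 breaks, and C4-N1 breaks. The reacting atoms make a ring of six at the transition state.

B: What did the forecaster make of the barrier?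

A: The forecaster reasoned that the amino group on C5 would help the C5-C2 bond to give way. It reasoned that the strong triple bond of the nitrile should act as a driving force. It thought the hydrogen transfer from a saturated carbon would be the costly part, so that the barrier should stay in the range of thermal fragmentations with a hydrogen shift.

B: And the stretched bonds?

A: The forecaster argued that a break into three pieces should leave both heavy-atom bonds considerably stretched. It expected C5-C2 to be stretched more than C4-N1. The transition state was expected to be central.

B: Then the geometry. What does the saddle point look like?

A: The calculation gives lengths of 1.29 Å for C4-H8 and 1.37 Å for C8-H8 and 2.12 Å for C5-C2 and 1.95 Å for C4-N1 at the transition state. On the two bonds to H8: C8-H8 at the transition state, 1.37 Å, is longer than C4-H8, 1.29 Å.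

B: Lengths of different kinds of bond are hard to set side by side. Bond orders, please, with their definition.

A: For the definition, the bond orders are of Wiberg's kind, in the IAO basis and the charges are IAO charges, at B3LYP-D3(BJ)/def2-SVP on the data set's geometries. On the two heavy-atom bonds: the bond order of C5-C2 at the transition state, 0.38, and that of C4-N1, 0.42, are about the same. For the hydrogen the calculation gives a C4-H8 bond order of 0.51 at the transition state and a C8-H8 bond order of 0.42.

B: How far has the set of four changed?

A: By the calculation, the four forming and breaking bonds have made 59% of their change in bond order on average. The calculation also gives a synchronicity of 0.96 at the transition state.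

B: Now the energies. By what convention?

A: Here barriers are counted from the reactant as the data set optimised it on its own; unless something else is named they are given in electronic energy, in the gas phase, at B3LYP-D3/TZVP. The RGD1 data set reports no path followed from this saddle point at a DFT level; it assigned the saddle point to this reaction with a trained classifier; the energies, at B3LYP-D3/TZVP, are the set's own, and the bond orders and charges are ours, at B3LYP-D3(BJ)/def2-SVP on the set's geometries.

B: How high is the barrier?

A: The calculation gives a barrier in electronic energy at B3LYP-D3/TZVP in the gas phase (above the reactant as the data set optimised it on its own) that comes to 87.1 kcal/mol.

B: And the three products against the reactant?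

A: The calculation gives a reaction energy in electronic energy at B3LYP-D3/TZVP in the gas phase (between the molecules of the two sides, each as the data set optimised it on its own) that comes to 29.2 kcal/mol. For the way back it gives a reverse barrier of 57.9 kcal/mol in electronic energy at B3LYP-D3/TZVP in the gas phase (above the separate products, each as the data set optimised it on its own).

B: Then item by item. The carbon-carbon bond?

A: On C5-C2: the blind forecast of 2.20 Å for C5-C2 at the transition state is 0.08 Å longer than the calculated value and counts as a hit.

B: The carbon-nitrogen bond?

A: On C4-N1: the forecast of 1.95 Å for C4-N1 is exactly the calculated value and counts as a hit.

B: The position of the transition state?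

A: On that, the blind forecast that the transition state would be central holds: the saddle point is central.

B: And the barrier?

A: On the barrier: the blind forecast of 38.0 kcal/mol for the barrier in electronic energy at B3LYP-D3/TZVP in the gas phase (above the reactant as the data set optimised it on its own) lies 49.1 kcal/mol under the calculated value.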